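Which bonds have to be made in `Cl[C:8](=[CH2:1])[CH:2]=[O:5].C1[CH:7]=[CH:3]1>>Cl[C:8]1=[CH:2][O:5][C@H:3]2C[C@H:7]2[CH2:1]1`? Two of them, C1-C7 and O5-C3; you read both off the labels. As drawn, from left to right, this step is a hetero-Diels-Alder reaction of a heterodiene with an alkene. And which bonds have to be broken? As drawn, none breaks: four bonds change their order instead.

What are the two molecules? On the left stands `[CH2:1]=[C:8](Cl)[CH:2]=[O:5]`. Its methylene end C1 is joined by a double bond to C8, C8 carries the chlorine and is joined by a single bond to C2, and C2 carries one hydrogen and a double bond to the oxygen O5. The chain O5, C2, C8, C1 is the heterodiene. Beside it stands `[CH:3]1=[CH:7]C1`, cyclopropene: a ring of three carbons with a double bond between C3 and C7. Each of these two atoms bears one hydrogen, and a methylene carbon without a label closes the ring.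

Now go along the heterodiene. C1-C8 drops to a single bond. C8-C2 rises to a double bond. C2-O5 drops to a single bond. In the alkene, C7-C3 drops to a single bond.

What is new in the product, `Cl[C:8]1=[CH:2][O:5][C@H:3]2C[C@H:7]2[CH2:1]1`? A six-membered ring of O5, C2, C8, C1, C7 and C3, fused to the three-membered ring at C3-C7. C3 now bears the oxygen O5, C7 bears the methylene carbon C1, and the chlorine stays on C8, which now has its double bond to C2. At the saddle point, the reacting atoms form a ring of six atoms, and the transition state is exo.

On geometries from B3LYP-D3(BJ)/def2-SVP throughout: electronic energies in the gas phase, with barriers from the separated molecules. 14.5 kcal/mol at B3LYP/def2-SVP, 8.3 kcal/mol at B3LYP-D3(BJ)/def2-SVP: this step's barrier moves by -6.2 kcal/mol between the two. For that change the class's median is -7.4 kcal/mol over 153 steps computed alike; eight of ten lie between -8.5 kcal/mol and -6.5 kcal/mol; this step lies over the upper end of that span. Add the class's median to a barrier at B3LYP/def2-SVP: in eight of ten or more of these steps the sum lay within 1.1 kcal/mol of the barrier at B3LYP-D3(BJ)/def2-SVP; on a next step of the class allow for as much. For this step the sum did not come within the allowance: 7.1 kcal/mol, 1.2 kcal/mol from its barrier at B3LYP-D3(BJ)/def2-SVP.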